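For the step `N(c1c(C(=O)OC)cc(c[c:8]1)F)(C(c1oc(cc1)Cn1nc(C(F)(F)F)cc1C(F)(F)F)=O)C[CH:7]=[CH2:3]>>[CH2:3][C@H:7]1[c:8]2c(c(cc(c2)F)C(=O)OC)N(C(=O)c2oc(cc2)Cn2nc(cc2C(F)(F)F)C(F)(F)F)C1`, which bonds change, what does the transition state look like, and how high does the barrier lie?

C8 is the radical carbon of the benzene ring. One of its ring neighbours carries the nitrogen, and the ester group stands on the next ring carbon beyond that. The other neighbour of C8 carries a hydrogen, and the fluorine sits one ring atom further on. The nitrogen bears two further groups: a furan-carbonyl group, which makes it an amide nitrogen, and the allyl group. In the allyl group, a methylene links the nitrogen to C7, the inner alkene carbon, and C3 is the terminal methylene end.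

As drawn, the step is an attack of an aryl radical on an allyl group that closes a five-membered ring.

C7-C8 forms, and no bond breaks as drawn. C3-C7 becomes a single bond, and C3 is the radical carbon of the product. How long is the forming bond at the transition state, and what has become of C3-C7 there?

The reactant has C3-C7 of length 1.32 Å at the reactant end of the path. The optimised saddle point has C7-C8 at 2.36 Å in the transition structure, beside C3-C7 at 1.34 Å in the transition state. The product structure has a C7-C8 distance of 1.52 Å at the path's end, beside C3-C7 of length 1.48 Å at the end of the path.

Now the energies: the scale is gas-phase free energy (Grimme's treatment of low modes, 298 K, 1 atm), from the reactant-side minimum. The source of the energies and coordinates is a neural network potential named OrbMol v2. What is the barrier? The computation returns a 1.5 kcal/mol barrier. And where does the step come out? The ring closure has a reaction energy of -36.2 kcal/mol between the path's two minima. The barrier comes from a single starting conformer. The potential imitates ωB97M-V in def2-TZVPD.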